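Start with the two molecules as drawn. In the diene `Br[C:4]([CH:5]=[CH2:3])=[CH2:1]` the bromine stands on C4, an inner carbon. C4 is double-bonded to the methylene end C1 and single-bonded to C5, and C5 is double-bonded to the other methylene end, C3. In the imine `C/[N:9]=[CH:2]/c1ccccc1Cl` the nitrogen N9 carries a methyl group and is double-bonded to C2. C2 carries a chlorophenyl ring, with the chlorine on the ring carbon next to the attachment point. Each imine atom has to pick up a new bond to a methylene end of the diene, and the product has a six-membered ring.

The fork is which end goes where. The para pairing is drawn as `Br[C:4]([CH:5]=[CH2:3])=[CH2:1].C/[N:9]=[CH:2]/c1ccccc1Cl>>C[N:9]1[CH2:1][C:4](Br)=[CH:5][CH2:3][C@H:2]1c1ccccc1Cl`. Here C3-C2 and C1-N9 form, C5-C4 rises to a double bond, and C4-C1, C3-C5 and C2-N9 drop to single bonds. The meta pairing swaps the ends, as in `Br[C:4]([CH:5]=[CH2:3])=[CH2:1].C/[N:9]=[CH:2]/c1ccccc1Cl>>C[N:9]1[CH2:3][CH:5]=[C:4](Br)[CH2:1][C@@H:2]1c1ccccc1Cl`. Now C1-C2 and C3-N9 form, C4-C5 rises to a double bond, and C4-C1, C3-C5 and C2-N9 again drop to single bonds. Each pairing comes in an endo and an exo form, with the same bonds changing. That makes four paths: endo para, endo meta, exo para and exo meta. In all four the reacting atoms form a ring of six atoms at the transition state.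

What should the structures alone suggest? From the imine one would expect C2 to be the electrophilic end and N9 the nucleophilic end. The forecaster reasoned that the lone pair on bromine would enlarge the frontier coefficient on the neighbouring terminus C1. The forecaster expected that C1 would bond to C2 while N9 closed onto C3. Both meta paths should then lie below both para paths, in the forecaster's view. The para pairing would put the imine carbon on the less nucleophilic C3, and it would set the bromovinyl unit against the nitrogen lone pair. The forecaster argued that an endo aryl ring with its ortho chlorine would press on the diene hydrogens and the bromine. Exo should therefore lie below endo in each pairing, and that gap should be the smaller effect.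

Energies next: the setting, unless another is named: electronic energy, ωB97M-V/def2-TZVP//B3LYP-D3(BJ)/def2-SVP, the gas phase, with a barrier measured from the separated molecules. On the four barriers, the blind forecast that the barriers would rise in the order the exo meta path, the endo meta path, the exo para path and the endo para path holds as far as the calculation tells them apart: in rising order of the barrier in electronic energy above the separated molecules at ωB97M-V/def2-TZVP//B3LYP-D3(BJ)/def2-SVP in the gas phase: the exo meta path, 19.7 kcal/mol, and the exo para path, 20.4 kcal/mol, and the endo meta path, 20.7 kcal/mol, about the same; the endo para path, 23.5 kcal/mol.

Now the two exo paths side by side. The barrier in electronic energy above the separated molecules at ωB97M-V/def2-TZVP//B3LYP-D3(BJ)/def2-SVP in the gas phase of the exo para path and that of the exo meta path lie 0.7 kcal/mol apart, which counts as about the same. The exo meta path and the exo para path lie too close to name a winner. The whole series spans a range of 3.8 kcal/mol between the lowest and the highest value of the barrier in electronic energy above the separated molecules at ωB97M-V/def2-TZVP//B3LYP-D3(BJ)/def2-SVP in the gas phase in the series.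

Next, each path at its transition state, with the two forming bonds in view. By bond order is meant the Wiberg bond order in the IAO basis, at B3LYP-D3(BJ)/def2-SVP. The transition state is early in all four paths.

The endo para path has 2.49 Å for C3-C2 and 1.87 Å for C1-N9 at the transition state of the endo para path; here C1-N9 is further along than C3-C2 at the transition state of the endo para path. On progress, the two forming bonds have made 39% of their change in bond order on average at the transition state of the endo para path, alongside a synchronicity of 0.61 at the transition state of the endo para path.

Swapping the ends in the endo form gives 2.56 Å for C1-C2 and 1.85 Å for C3-N9 at the transition state of the endo meta path, and at the transition state of the endo meta path, C1-C2 is less advanced than C3-N9. The two forming bonds have made 38% of their change in bond order on average at the transition state of the endo meta path, and the same structure has a synchronicity of 0.55 at the transition state of the endo meta path.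

Over to exo. The exo para path shows 2.75 Å for C3-C2 and 1.85 Å for C1-N9 at the transition state of the exo para path, and at the transition state of the exo para path, C3-C2 is less advanced than C1-N9. For this structure, the two forming bonds have made 36% of their change in bond order on average at the transition state of the exo para path, with a synchronicity of 0.47 at the transition state of the exo para path.

The exo meta path has 2.69 Å for C1-C2 and 1.85 Å for C3-N9 at the transition state of the exo meta path, and C3-N9 is further along than C1-C2 at the transition state of the exo meta path. Here too, the two forming bonds have made 36% of their change in bond order on average at the transition state of the exo meta path, with a synchronicity of 0.51 at the transition state of the exo meta path.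

For a second set of barriers, the endo para path has a 16.3 kcal/mol barrier in electronic energy above the separated molecules at B3LYP-D3(BJ)/def2-SVP in the gas phase on the endo para path. The endo meta path shows a 13.7 kcal/mol barrier in electronic energy above the separated molecules at B3LYP-D3(BJ)/def2-SVP in the gas phase on the endo meta path. The exo para path has a 12.7 kcal/mol barrier in electronic energy above the separated molecules at B3LYP-D3(BJ)/def2-SVP in the gas phase on the exo para path. The exo meta path has a 12.6 kcal/mol barrier in electronic energy above the separated molecules at B3LYP-D3(BJ)/def2-SVP in the gas phase on the exo meta path.

Finally, the product side: in rising order of the reaction energy in electronic energy between the separate, relaxed molecules of the two sides at ωB97M-V/def2-TZVP//B3LYP-D3(BJ)/def2-SVP in the gas phase: the endo meta path, -34.1 kcal/mol, and the exo meta path, -34.1 kcal/mol, and the endo para path, -33.8 kcal/mol, and the exo para path, -33.8 kcal/mol, about the same.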